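Bonds to make and break in `C/[N:6]=[N+:3](\C)[N-:9]c1c(F)c(F)c(F)c(F)c1F.Br[C:5]#[CH:2]>>C[N:6]1[N:3](C)[N:9](c2c(F)c(F)c(F)c(F)c2F)[CH:2]=[C:5]1Br`: N6-C5 and N9-C2 are new, and no bond drawn on the reactant side is gone outright.

The step drawn here, read from left to right, is a 1,3-dipolar cycloaddition of an azimine to an alkyne.

The left-hand partner is `C/[N:6]=[N+:3](\C)[N-:9]c1c(F)c(F)c(F)c(F)c1F`, built on an open chain of three nitrogens, N6, N3 and N9. As drawn, N6 carries a methyl group and has a double bond to N3. N3 carries the formal positive charge and a second methyl group. N9 carries the formal negative charge and a pentafluorophenyl ring, attached through one ring carbon. The other partner is `[CH:2]#[C:5]Br`, bromoacetylene: two carbons joined by a triple bond, with C5 bearing the bromine and C2 the lone hydrogen.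

The product side is the single molecule `C[N:6]1[C:5](Br)=[CH:2][N:9](c2c(F)c(F)c(F)c(F)c2F)[N:3]1C`, with no formal charges anywhere. Its new ring has five members, in the order N6, N3, N9, C2, C5. The new N6-C5 bond joins the methyl-bearing end of the chain to the bromine-bearing carbon. The new N9-C2 bond joins the aryl-bearing end to the hydrogen-bearing carbon. N3, in the middle of the chain, forms no bond to either alkyne carbon. N6-N3 drops to a single bond. C5-C2, triple in bromoacetylene, is a double bond in the product. Each of the three ring nitrogens ends up with three single bonds.

Both levels are run on one set of geometries, from B3LYP-D3(BJ)/def2-SVP; the energies are electronic, in the gas phase; a reaction energy is the difference between the separate, relaxed molecules of the two sides. From M06-2X/def2-TZVP to ωB97M-V/def2-TZVP this step's reaction energy goes from -53.1 kcal/mol to -56.2 kcal/mol, a shift of -3.1 kcal/mol. In this class, with 413 steps counted, the same change of level shifts the reaction energy by -2.8 kcal/mol in the median, by -3.7 kcal/mol to -1.8 kcal/mol in eight of ten; this step, one of those counted, lies inside that span. On a further step of the class, take 2.8 kcal/mol off the value at M06-2X/def2-TZVP, and the result estimates its reaction energy at ωB97M-V/def2-TZVP, allowing 1.0 kcal/mol (how far the span above reaches from its median); what the margin covers is the shift's spread among the counted steps, not the error of either level. On this step: -53.1 kcal/mol less 2.8 kcal/mol gives -55.9 kcal/mol, against -56.2 kcal/mol at ωB97M-V/def2-TZVP, a gap of 0.3 kcal/mol, inside the margin.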